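Both reactants are N-alkynyl amides, and both are drawn with the same four reacting atoms. In `C[C:2](=O)[N:3](C)[C:9]#[CH:7]` the nitrogen N3 carries a methyl group, the alkyne carbon C9 and the carbonyl carbon C2; C9 is triply bonded to the terminal carbon C7. In the product `C[C:2](=O)[CH:7]=[C:9]=[N:3]C` the acyl group sits on C7. Set side by side, the two drawings say that N3-C2 breaks and C2-C7 forms, and the four atoms C2, N3, C9 and C7 make up a ring of four at the saddle point. The second reactant, `C[N:3]([C:9]#[CH:7])[CH:2]=O`, gives `C[N:3]=[C:9]=[CH:7][CH:2]=O` by the same bond changes. The one thing that differs is the group on C2: a methyl group in the one case, a hydrogen in the other. That group stands directly on the atom that gives up one bond and takes on another.

From the structures alone, the forecaster reasoned that a carbonyl carbon bridging two partners would have an easier time with a hydrogen on it. It reasoned that the methyl group would press against its neighbours in the tight ring, and that it would feed electrons to C2 and make that carbon less ready to accept C7. The forecaster thought the two products should feel the change about equally, so that the difference should show up at the saddle point. It therefore expected the hydrogen member to have the lower barrier, by a moderate gap.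

For what comes next, energies are given in electronic energy at B3LYP-D3/TZVP in the gas phase, unless something else is named, and a barrier is counted from the reactant as the data set optimised it on its own. The energies are the RGD1 data set's own, at B3LYP-D3/TZVP; the set assigned each saddle point to its reaction with a trained classifier and reports no path followed from any of them at a DFT level; bond orders and charges are ours, at B3LYP-D3(BJ)/def2-SVP on the data set's geometries. On the two barriers, the calculation gives this result: the barrier in electronic energy at B3LYP-D3/TZVP in the gas phase (above the reactant as the data set optimised it on its own) of the methyl member lies 1.1 kcal/mol below that of the hydrogen member. On which member lies where: the blind forecast that the hydrogen member would have the lower barrier does not hold: the barrier in electronic energy at B3LYP-D3/TZVP in the gas phase (above the reactant as the data set optimised it on its own) for the hydrogen member, 61.4 kcal/mol, is higher than that for the methyl member, 60.3 kcal/mol. On the size of the gap: the blind forecast of 3.0 kcal/mol for the gap by which the hydrogen member would lie below the other, both barriers taken in electronic energy at B3LYP-D3/TZVP in the gas phase (above the reactant as the data set optimised it on its own), came out 4.1 kcal/mol too large.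

The varied group stands on C2, and both changing bonds involve C2. The bond to ask about next is the one to nitrogen. According to the calculation, N3-C2 at the transition state of the methyl member, 2.08 Å, is longer than C2-N3 at the transition state of the hydrogen member, 2.01 Å. For the new carbon-carbon contact the calculation finds that C2-C7 at the transition state of the hydrogen member, 2.14 Å, is shorter than that bond at the transition state of the methyl member, 2.21 Å.

Lengths are one measure; bond orders are another, and the bond orders are of Wiberg's kind, in the IAO basis, at B3LYP-D3(BJ)/def2-SVP on the data set's geometries. Within each saddle point the two bonds can be set against each other: at the transition state of the methyl member, C2-C7 is less advanced than N3-C2, and at the transition state of the hydrogen member, C2-N3 is further along than C2-C7. Averaged over the pair of bonds, the mean share of their change in bond order that the two forming and breaking bonds have made at the transition state of the hydrogen member, 48%, and that at the transition state of the methyl member, 49%, are about the same, and the transition state is central in both members. On how evenly the bonds change, the calculation finds that the synchronicity at the transition state of the methyl member, 0.46, is smaller than that at the transition state of the hydrogen member, 0.53. On the product side, the reaction energy in electronic energy at B3LYP-D3/TZVP in the gas phase (between the molecules of the two sides, each as the data set optimised it on its own) for the hydrogen member, -11.8 kcal/mol, and that for the methyl member, -12.1 kcal/mol, are about the same.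

Which distance at the transition state goes with the barrier in these two?

In this pair the lower barrier in electronic energy at B3LYP-D3/TZVP in the gas phase goes with the longer C2-C7 distance at the transition state.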